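Let us put the step on the board: `COC(=O)[C:8](=[CH2:5])[CH2:3][O:2][C:4](SC)=[S:6]>>COC(=O)[C:8]([CH2:5][S:6][C:4](SC)=[O:2])=[CH2:3]`.

The forecaster reasoned that the carbon-sulfur double bond of the reactant would give way to a much stronger carbon-oxygen double bond, and that this exchange would be the engine of the reaction.

The step drawn here, read from left to right, is a concerted [3,3] rearrangement of an O-allylic thiono compound to the S-allylic thiolo compound.

Let us read the drawing slowly. The new bond S6-C5 forms and O2-C3 breaks, and the reacting atoms make a ring of six: C5, C8, C3, O2, C4 and S6. C8-C5 drops to a single bond while C3-C8 rises to a double bond. S6-C4 drops to a single bond while C4-O2 rises to a double bond. The ester group stands on C8 and the methylthio group on C4. The path we are asking about is the boat: the six atoms of the ring lie roughly as in the boat form of cyclohexane.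

The forecaster reasoned that the product would lie well below the reactant. It concluded that the transition state should be early and reactant-like. The breaking O2-C3 should then be only moderately stretched and the forming S6-C5 should still be long. The forecaster judged that the large size of sulfur would stretch the forming bond further. The ester group was thought to neither help nor hurt much. The forecaster assumed that the methylthio group would make S6 a good nucleophile and lower the barrier. The forecaster argued that the boat would pay for eclipsing and for an unfavourable through-space interaction across the ring. It reasoned that this cost would push the barrier up.

Now we turn to the calculation, and we begin with the saddle point itself. It has a single imaginary frequency of 467i cm-1, and the path runs in one stage. Within that mode, O2-C3 makes up 83% of the stretching of the two forming and breaking bonds in the imaginary mode, and S6-C5 makes up 17% of the stretching of the two forming and breaking bonds in the imaginary mode.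

Let us take the carbon-oxygen bond. The reactant end has O2-C3 at 1.44 Å at the reactant end of the path, and the transition state has O2-C3 at 1.83 Å at the transition state. The forecast of 1.95 Å for O2-C3 was 0.12 Å too long, which counts as a hit.

Over to the sulfur side of the ring. The product end carries S6-C5 at 1.84 Å at the product end of the path, and the transition state carries S6-C5 at 2.48 Å at the transition state. The forecast of 2.55 Å for S6-C5 was 0.07 Å too long, which counts as a hit.

How far has each bond come? The charges are IAO charges and the bond orders are of Wiberg's kind, in the IAO basis, at B3LYP-D3(BJ)/def2-SVP. The computed structure has an S6-C5 bond order of 0.38 at the transition state and an O2-C3 bond order of 0.47. Around C4 we read a C4-O2 bond order of 1.41 and an S6-C4 bond order of 1.34. Around C8 we read a C3-C8 bond order of 1.29 and a C8-C5 bond order of 1.45. S6-C5 has covered 39% of the way to its product bond order, and O2-C3 has covered 47% of the way to its product bond order. The two forming and breaking bonds have made 43% of their change in bond order on average, and the calculation adds a synchronicity of 0.91 at the transition state. The blind forecast that the transition state would be early does not hold: this is a central transition state.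

That leaves the energies. Barriers are counted from the reactant at its lowest located minimum; unless something else is named they are given in electronic energy, in the gas phase, at ωB97M-V/def2-TZVP//B3LYP-D3(BJ)/def2-SVP. For the step as a whole, the calculation gives a -16.4 kcal/mol reaction energy in electronic energy between the separate, relaxed molecules of the two sides at ωB97M-V/def2-TZVP//B3LYP-D3(BJ)/def2-SVP in the gas phase. Two shifts come next, on the way to the height of the climb. Going from the gas phase to the SMD (solvation model based on density) continuum model of toluene at B3LYP-D3(BJ)/def2-SVP, in electronic energy, moves the barrier, counted from the reactant at its lowest located minimum, by 0.4 kcal/mol, which counts as about the same. Going from the gas phase to the SMD (solvation model based on density) continuum model of acetonitrile at B3LYP-D3(BJ)/def2-SVP, in electronic energy, moves the barrier, counted from the reactant at its lowest located minimum, by 0.5 kcal/mol, which counts as about the same. And so to the climb itself: keeping the structures of the saddle point and of the minima on both sides as B3LYP-D3(BJ)/def2-SVP gave them, the barrier in electronic energy above the reactant at its lowest located minimum in the gas phase is 20.3 kcal/mol at B3LYP-D3(BJ)/def2-SVP, 26.6 kcal/mol at M06-2X/6-31G(d), 26.6 kcal/mol at M06-2X/def2-TZVP, 26.1 kcal/mol at ωB97X-D/def2-TZVP and 25.6 kcal/mol at ωB97M-V/def2-TZVP. The blind forecast of 31.0 kcal/mol for the barrier in electronic energy above the reactant at its lowest located minimum at ωB97M-V/def2-TZVP//B3LYP-D3(BJ)/def2-SVP in the gas phase was 5.4 kcal/mol too high.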